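`CC[c:7]1o[cH:5][cH:4][cH:1]1.N#C/[CH:8]=[CH:3]/Cl>>CC[C@:7]12O[C@H:5]([CH:4]=[CH:1]1)[C@H:3](Cl)[C@H:8]2C#N`

`CO[c:7]1o[cH:5][cH:4][cH:1]1.N#C/[CH:8]=[CH:3]/Cl>>CO[C@:7]12O[C@H:5]([CH:4]=[CH:1]1)[C@H:3](Cl)[C@H:8]2C#N`

Taken from left to right as drawn, the one reaction is a Diels-Alder reaction and so is the other.

Same in the ethyl member and the methoxy member: an alkene with the cyano group on C8 and chlorine on C3, and a five-membered furan ring whose oxygen links C7 and C5. These two separate molecules make up the left-hand side of each member. The right-hand side of each is one bicyclic molecule. It has two bonds that the left-hand side lacks: C7-C8 forms and C5-C3 forms. They close a six-membered carbon ring of C7, C1, C4, C5, C3 and C8, with the oxygen left as a bridge between C7 and C5. Three double bonds of the left-hand side are gone: C7-C1 drops to a single bond, C4-C5 drops to a single bond, C8-C3 drops to a single bond. C1-C4 rises to a double bond. One group is changed from member to member: the ethyl member has an ethyl group on C7, and the methoxy member has a methoxy group there, joined through its oxygen. On both sides of each reaction, that group sits directly on C7, an atom whose bonds change.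

Lower means more negative or less positive, and a lower member is named only where the two differ by more than 1.0 kcal/mol; for both members the reaction energy is taken between the separate, relaxed molecules of the two sides, right-hand side less left-hand side; the same structures, optimised at B3LYP-D3(BJ)/def2-SVP, are used for both kinds of energy, and the harmonic frequencies come from that level; the level B3LYP-D3(BJ)/def2-SVP and the gas phase are common to the four reaction energies; each free energy is that of ideal gases at 1 atm and 298.15 K; both reactions join two molecules into one; the entropy lost with the free motion of two molecules enters only the free energy, with a plus sign.

In electronic energy the ethyl member shows a reaction energy of -10.3 kcal/mol, the methoxy member one of -11.9 kcal/mol: the methoxy member is lower in reaction energy by 1.6 kcal/mol.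

The ethyl member's reaction energy in free energy amounts to 7.5 kcal/mol, the methoxy member's to 5.1 kcal/mol; the difference comes to 2.4 kcal/mol, and the lower value belongs to the methoxy member.

On paper, the methoxy member's reaction forwards and the ethyl member's backwards add up to an exchange, whose energy is the methoxy member's reaction energy less the ethyl member's.

From electronic energy to free energy, +17.8 kcal/mol is the shift of the ethyl member's reaction energy and +17.0 kcal/mol that of the methoxy member's; with its sign, the difference is -1.6 kcal/mol before and -2.4 kcal/mol after the change, 0.8 kcal/mol apart.

In this class, where 3,577 pairs of 3,821 reactions are counted, the median shift of a reaction energy is 18.9 kcal/mol in size, the median change of a difference 0.4 kcal/mol; eight in ten differences change by 0.8 kcal/mol or less; of 2,301 pairs with a lower member in electronic energy, that member is still the lower in free energy in 2,071, the other one in none, and the call is too close in 230; this pair was itself counted.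

For one more pair from the class, the difference in free energy can be put equal to the one in electronic energy, a rule that is off by 0.8 kcal/mol or less eight times out of ten; the lower member stays the lower in 2,071 of 2,301 pairs that can be ranked; the 0.4 kcal/mol of a difference compares with 18.9 kcal/mol for a reaction energy on its own: at least double; the 0.8 kcal/mol reflects how the differences scatter, not how accurate the harmonic treatment is.

Held against that rule, this pair's difference changes by 0.8 kcal/mol, within the rule's 0.8 kcal/mol; in electronic energy as in free energy, the lower reaction energy belongs to the methoxy member.

How often such an estimate holds was counted on some computed cases of the class; for further cases it may hold less often.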